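Let us put the first structure on the board and look at it before anything changes. It is `CCC(N)C(=O)O`, and with our labels it reads `C[CH2:5][CH:7](N)[C:4](O)=[O:9]`. We have an open chain of four carbons and no ring anywhere. At one tip stands a methyl group, which we leave unlabelled. Next to it comes C5, a methylene carbon, and one of its two hydrogens is the one we call H5. Then comes C7, which carries the amino group and one hydrogen. C7 is bonded to C4, the carbon of the carboxyl group. C4 bears a hydroxyl group and a double bond to O9. Nothing carries a formal charge as drawn.

An atom keeps its label through the whole chain. Among like atoms of a molecule, which one carries a label on is our convention, no finding. From the first structure to the last, by the labels: C4-H5, C5-C4 and C7-O9 are there at the end and were not at the start; C5-H5 and C7-C4 were there at the start and are not at the end.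

That leaves us with questions. Which of these changes belongs to which step? What molecules stand on the board between the two drawings? How high is each saddle point, and how far has each bond come there?

We take the first step by itself. In step 1 C4-H5 forms and C5-H5 and C7-C4 break. What does that give us? C7-C4 breaks, and the skeleton is then in two parts. The products are `C/C=C\N` and `O=CO`, with labels `C/[CH:5]=[CH:7]\N` and `O[CH:4]=[O:9]`. In the three-carbon product C5-H5 is lost, and C7-C5 rises to a double bond. The methyl group sits on C5 and the amino group on C7. In the one-carbon product C4 keeps its hydroxyl group and its double bond to O9. Where C7 was bonded, C4 now has the former H5, and C4-H5 is the new bond.

At the saddle point the reacting atoms H5, C5, C7 and C4 form a ring of four atoms. What do the three changing bonds look like in that picture? The optimised structure has C4-H5 at 1.20 Å and C5-H5 at 1.69 Å and C7-C4 at 1.69 Å at the saddle point of step 1. A word on terms: by bond order is meant the Wiberg bond order in the IAO basis, by charge the IAO charge, at B3LYP-D3(BJ)/def2-SVP on the data set's geometries. For the forming bond we find a bond order of 0.66 for C4-H5 at the saddle point of step 1, and for the two breaking bonds a bond order of 0.20 for C5-H5 and a bond order of 0.67 for C7-C4. The fourth side of the ring shows a bond order of 1.10 for C7-C5.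

Now we need energies, and we write down the conventions beforehand. The energies are electronic energies, without zero-point or thermal corrections; the level is B3LYP-D3/TZVP, the medium the gas phase; a barrier counts from the side before its step, each molecule optimised on its own. From the RGD1 data set come the energies, at B3LYP-D3/TZVP; from us the bond orders and charges, at B3LYP-D3(BJ)/def2-SVP on its geometries; the set tied each saddle point to its reaction by a trained classifier and reports no path followed from any of them at a DFT level. For this hydrogen shift with carbon-carbon cleavage the calculation gives a barrier of 91.4 kcal/mol for step 1. Between its two sides stands a reaction energy of 27.7 kcal/mol for step 1. The way back has a reverse barrier of 63.7 kcal/mol for step 1.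

Now the second step, and on the board are the two molecules `C/[CH:5]=[CH:7]\N` and `[O:9]=[CH:4]O`. In step 2 C5-C4 and C7-O9 form. Each molecule brings one double bond, carbon-carbon in the one and carbon-oxygen in the other. The product is `CC1C(N)OC1O`, with labels `C[CH:5]1[CH:4](O)[O:9][CH:7]1N`. It is one molecule, with a four-membered ring that contains one oxygen. Around the ring we read C5, C4, O9, C7 and round to C5. C5-C4 and C7-O9 are the new bonds that close it. C7-C5 drops to a single bond, and C4-O9 drops to a single bond. The substituents stand where the labels put them: the methyl group on C5, the hydroxyl group and the former H5 on C4, the amino group on C7.

At the saddle point the reacting atoms form a ring of four atoms here too. Which of the two new bonds has come further in that picture? In length we find C5-C4 at 1.64 Å and C7-O9 at 2.40 Å at the saddle point of step 2. The forming bonds show a bond order of 0.77 for C5-C4 and a bond order of 0.13 for C7-O9. The other two ring bonds show a bond order of 1.08 for C7-C5 and a bond order of 1.28 for C4-O9. The climb for this ring closure comes out as a barrier of 32.4 kcal/mol for step 2. Its two sides differ by a reaction energy of 3.6 kcal/mol for step 2. For the ring opening, the way back, we have a reverse barrier of 28.9 kcal/mol for step 2.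

With the last side drawn, we lay the two steps end to end.

We have joined these steps, which the data set holds as separate entries: one entry's product side is the next entry's reactant side, and its energies in the two entries agree within 0.05 kcal/mol. The numbers do not say that a molecule would take this road.

In the middle of this road we have the products of step 1 lying 27.7 kcal/mol above the starting molecule. On the last structure: the end of this chain lies 31.3 kcal/mol above the starting molecule. On the two barriers: judged by electronic energy, step 1 is the slowest step of this chain: its barrier, 91.4 kcal/mol, is the largest, and it is also the largest rise to any later saddle point. On the top of the road: the highest point of this chain is the saddle point of step 1, 91.4 kcal/mol above the starting molecule. And for the second saddle point: the saddle point of step 2 lies 60.1 kcal/mol above the starting molecule: the products of step 1 lie 27.7 kcal/mol above the starting molecule, and step 2's barrier of 32.4 kcal/mol comes on top of that.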